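`Br[C:9](=[CH2:6])[N-:5][N+:2]#[C:7]c1ccccc1`

C7-C6 is the one bond to make in `Br[C:9](=[CH2:6])[N-:5][N+:2]#[C:7]c1ccccc1>>Br[C:9]1=[N:5][N:2]=[C:7](c2ccccc2)[CH2:6]1`, and among the bonds to rewrite are C9-C6, C7-N2 and N5-C9. The step drawn here, read from left to right, is a 1,5-electrocyclisation of an N-vinyl nitrile imine.

On the left stands an open chain, `[CH2:6]=[C:9](Br)[N-:5][N+:2]#[C:7]c1ccccc1`. C9 carries the bromine and holds a terminal methylene carbon, C6, by a double bond. C9 is also bonded to N5, which bears the negative charge, and N5 is bonded to N2, which bears the positive charge. N2 is tied by a triple bond to C7, and C7 carries the phenyl ring. On the right stands `Br[C:9]1=[N:5][N:2]=[C:7](c2ccccc2)[CH2:6]1`, a neutral molecule built on a five-membered ring of three carbons and two nitrogens. The new bond C7-C6 joins the two ends of the chain, and C6 becomes a ring methylene carbon bonded to both C9 and C7. Nothing in the drawing breaks outright: the other changes are changes of bond order. C9-C6 drops to a single bond, and N5-C9 rises to a double bond. C7-N2, a triple bond on the left, is a double bond on the right. The ring thus holds two carbon-nitrogen double bonds, joined through the nitrogen-nitrogen bond, and both formal charges of the chain are gone.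

The geometries come from B3LYP-D3(BJ)/def2-SVP and stay the same at both levels; reaction energies are differences between the reactant and the product, each at its lowest located minimum; the energies are electronic, in the gas phase. From M06-2X/def2-TZVP to ωB97M-V/def2-TZVP this step's reaction energy goes from -42.3 kcal/mol to -48.9 kcal/mol; that is a shift of -6.6 kcal/mol. In this class, with 133 steps counted, the shift has its median at -5.8 kcal/mol; -6.5 kcal/mol to -5.1 kcal/mol holds eight of ten; this step, one of those counted, lies under that span. As to a further step of the class, take 5.8 kcal/mol off the value at M06-2X/def2-TZVP, and the result estimates its reaction energy at ωB97M-V/def2-TZVP; the margin is 0.7 kcal/mol, as far as that span reaches from the median; the margin tells how well the one level can stand in for the other in this class, not how accurate either is. Applied to this step, the rule turns -42.3 kcal/mol into -48.1 kcal/mol (less 5.8 kcal/mol), where ωB97M-V/def2-TZVP gives -48.9 kcal/mol; 0.8 kcal/mol apart, outside the margin.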